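`C[C:8]#[N+:5][S-:2].CO[CH:3]=[CH2:4]>>CO[C@H:3]1[C:8](C)=[N:5][S:2][CH2:4]1`

`[CH:8]#[N+:5][S-:2].CO[CH:3]=[CH2:4]>>CO[C@@H:3]1[CH:8]=[N:5][S:2][CH2:4]1`

The two reactions drawn here belong to one class: read from left to right, each is a 1,3-dipolar cycloaddition of a nitrile sulfide to an alkene.

The single change between the two structures is the group on C8: the methyl member has a methyl group on that carbon, and the hydrogen member has a hydrogen atom there. C8 is itself a reacting atom, and the varied group stands directly on it. In both members the nitrile sulfide is a three-atom chain: C8 is triply bonded to N5, which bears a formal positive charge, and N5 is bonded to S2, which bears a formal negative charge. The alkene partner in both is methyl vinyl ether, with its methoxy group on C3 and a methylene end at C4. Two bonds form, C8-C3 and S2-C4, and no bond is drawn as breaking. The C3-C4 double bond drops to a single bond, and the C8-N5 triple bond drops to a double bond. Each product is a five-membered ring of C3, C8, N5, S2 and C4, with the methoxy group on C3.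

Either member's barrier starts from the separated molecules; electronic energy and the level B3LYP-D3(BJ)/def2-SVP apply to every barrier here; a gap is called only where it is larger than 1.0 kcal/mol; each structure is the one optimised in the gas phase, with the solvent model added by a single-point calculation.

In the gas phase the calculation gives 8.7 kcal/mol for the methyl member and 8.5 kcal/mol for the hydrogen member; the gap, 0.2 kcal/mol, is too close to call.

For the methyl member the barrier in a conductor-like polarizable continuum model of acetonitrile is 13.0 kcal/mol, for the hydrogen member it is 11.6 kcal/mol; the gap is 1.4 kcal/mol, and the lower barrier is the hydrogen member's.

Going from the gas phase to the conductor-like model of acetonitrile, the barrier of the methyl member moves by +4.3 kcal/mol, that of the hydrogen member by +3.1 kcal/mol; with its sign, as the hydrogen member's barrier less the methyl member's, the gap reads -0.2 kcal/mol and then -1.4 kcal/mol: a move of 1.2 kcal/mol.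

For the 522 pairs counted in this class, which 364 reactions make up, the median size of a barrier's move is 2.9 kcal/mol, that of a gap's move 0.6 kcal/mol; 1.2 kcal/mol or less is the move of eight gaps in ten; of the 284 pairs whose gap is called in the gas phase, the order in the conductor-like model of acetonitrile is the same in 235, the reverse in 1 and too close to call in 48; the count takes in this pair too.

Where a further pair of the class comes in, what the gap is in the gas phase serves as the estimate in the conductor-like model of acetonitrile, and eight of ten stay within 1.2 kcal/mol of that; the barriers themselves move at least twice as far: 2.9 kcal/mol in the median against 0.6 kcal/mol; the 1.2 kcal/mol comes from the spread of the gaps' moves and says nothing of the error of the continuum model.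

With 1.2 kcal/mol, the move of this pair's gap lies within the allowance of 1.2 kcal/mol; in the gas phase the two are too close to call; in the conductor-like model of acetonitrile the hydrogen member has the lower barrier.

How often such an estimate holds was counted on some computed cases of the class; for further cases it may hold less often.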